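In `[Br:7][C:8][Br:6].O=C1CCC[CH:3]=[CH:2]1>>O=C1CCC[C@@H:3]2[C@:8]([Br:7])([Br:6])[C@H:2]12`, C8-C2 and C8-C3 have to be made, and no bond has to be broken outright. As drawn, from left to right, this step is an addition of a singlet carbene to an alkene (cyclopropanation). The new bonds both end at C8, and C2-C3 drops to a single bond. The left side holds two molecules. One is dibromocarbene, a neutral carbon, C8, bonded to Br6 and Br7 alone and carrying no hydrogen. The other is cyclohexenone, a six-membered ring of carbon atoms with one ketone group and one ring double bond. That double bond joins C2 and C3. C2 is bonded to the carbonyl carbon and bears one hydrogen. C3 is bonded to a methylene carbon and also bears one hydrogen. The remaining ring atoms are three methylene carbons in a row. The right side holds one molecule, a bicyclic ketone in which a three-membered ring shares an edge with a six-membered ring. The shared edge is C2-C3, and C8 completes the new ring. C8 is bonded to C2, C3, Br6 and Br7. C2 is bonded to the carbonyl carbon, C3, C8 and one hydrogen. By reaction energy is meant the difference between the separate, relaxed molecules of the two sides; electronic energies in the gas phase are used throughout; only the level of the energy changes: the geometries are those of B3LYP-D3(BJ)/def2-SVP. This step's reaction energy is -68.1 kcal/mol at M06-2X/def2-TZVP and -67.0 kcal/mol at ωB97M-V/def2-TZVP, a shift of +1.1 kcal/mol. For this class (134 counted steps), shifts run from +2.3 kcal/mol to +3.4 kcal/mol in eight cases of ten, with a median of +2.9 kcal/mol; among those counted, this step lies under that span. On a further step of the class, add 2.9 kcal/mol to its reaction energy at M06-2X/def2-TZVP to estimate the one at ωB97M-V/def2-TZVP, with a margin of 0.6 kcal/mol (how far the span above reaches from its median); what the margin covers is the shift's spread among the counted steps, not the error of either level. On this step: -68.1 kcal/mol plus 2.9 kcal/mol gives -65.2 kcal/mol; at ωB97M-V/def2-TZVP the calculation gives -67.0 kcal/mol, a gap of 1.8 kcal/mol, outside the margin.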